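A: Side by side, `O[CH:9]=[O:4].C[C:5](N)=[CH2:10]>>C[C:5]1(N)[CH:9](O)[O:4][CH2:10]1` is the first reaction and `O[C:8](O)=[O:3].N[CH:1]=O>>N[C:1](=O)[O:3][CH:8](O)O` is the second reaction.

B: Between formic acid adding across the double bond of the amino alkene and carbonic acid adding across the formyl carbon-hydrogen bond of formamide, which barrier is the higher, in electronic energy and in free energy, and how does the gap between them differ from the one kind of energy to the other?

A: Start from the structures, with formic acid. C9 is its formyl carbon. It bears a hydroxyl group and a hydrogen, and O4 is its carbonyl oxygen, joined to C9 by a double bond.

B: Now the alkene, with its atoms C5 and C10.

A: C5 carries a methyl group and an amino group. C10 is a methylene end, joined to C5 by a double bond.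

B: Name the new bonds at C5 and at C10.

A: C5-C9 forms, between the substituted alkene carbon and the formyl carbon. C10-O4 forms, between the methylene end and the carbonyl oxygen.

B: Next, the double bonds at C5 and at C9.

A: C5-C10 drops to a single bond. C9-O4 drops to a single bond. Neither pair of atoms comes apart. The methyl group, the amino group, the hydroxyl group and the hydrogen on C9 all stay where they are drawn.

B: Walk round the product ring from C5.

A: The ring runs from C5 to C9, on to O4, on to C10 and back to C5: four ring atoms, three of them carbon and one oxygen. C5 still bears the methyl and amino groups, and C9 still bears the hydroxyl group and its hydrogen. The product has a ring that neither starting molecule had, and it has no double bond left anywhere. At the saddle point the reacting atoms C5, C9, O4 and C10 form a ring of four atoms.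

B: Turn to formamide and the hydrogen H1 on C1.

A: C1 bears an amino group, a carbonyl oxygen and H1. In carbonic acid, C8 bears two hydroxyl groups and O3, joined to C8 by a double bond.

B: Take the bonds at H1.

A: C1-H1 breaks. C8-H1 forms. H1 passes from the formamide carbon to the carbonic acid carbon.

B: And O3, between C8 and C1.

A: O3-C1 forms. C8-O3 drops to a single bond. O3 now links the two carbons.

B: Read the product from C1.

A: C1 bears its amino group, its carbonyl oxygen and O3. O3 is joined to C8, which bears the two hydroxyl groups and the former H1. The product is an open chain with no ring in it. At the saddle point the reacting atoms C1, H1, C8 and O3 form a ring of four atoms.

B: Place the hydrogens on the starting drawings, one reaction at a time.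

A: In the first reaction they sit on the methyl group, the amino group, the methylene end, the formyl carbon and the hydroxyl group. In the second reaction they sit on the two hydroxyl groups of carbonic acid, on the amino group of formamide and on the formyl carbon.

B: Compare the two drawings in words, with the labels left aside.

A: Each reaction turns the carbon-oxygen double bond of an acid into a single bond, and in each that oxygen takes a new bond to carbon. An amino group and a hydroxyl group stand in each drawing. The acid carbon takes a new bond to carbon in the first reaction and to hydrogen in the second reaction. The first reaction spends a carbon-carbon double bond and ends in a ring. The second reaction breaks a carbon-hydrogen bond and ends in an open chain. Set side by side, one or more of the bonds that form or break in the second reaction end at a hydrogen atom, in the first reaction none does; both start from two molecules and end as one; the two are paired because their electronic barriers lie within 5.0 kcal/mol, their heavy atoms within three, they share no molecule and are not of one class.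

A: All barriers here stand at ωB97M-V/def2-TZVP on geometries from B3LYP-D3(BJ)/def2-SVP in the gas phase; each barrier is counted from the separated molecules. A frequency calculation at B3LYP-D3(BJ)/def2-SVP gives the zero-point and thermal terms; the temperature is 298.15 K.

A: For the first reaction, in kcal/mol: 65.8 in electronic energy, 66.5 with zero-point energy, 65.7 as an enthalpy, 78.8 as a free energy (harmonic, 1 atm), 76.9 as a free energy (low modes after Grimme, 1 M).

A: For the second reaction, in kcal/mol: 69.7 in electronic energy, 68.4 with zero-point energy, 67.6 as an enthalpy, 80.2 as a free energy (harmonic, 1 atm), 78.4 as a free energy (low modes after Grimme, 1 M).

A: From 1 atm to 1 M both free-energy barriers fall by 1.9 kcal/mol at 298.15 K (RT ln 24.46): in each reaction two molecules become one saddle point. What is left of the last step once the standard state is set aside, 0.0 in the first reaction and +0.1 kcal/mol in the second, is the low modes' treatment after Grimme.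

A: The second reaction's barrier is the higher in both: by 3.9 kcal/mol in electronic energy and by 1.5 kcal/mol in free energy (low modes after Grimme, 1 M), a gap narrower by 2.4 kcal/mol. Step by step, the first reaction's barrier less the second's changes by +2.0 with zero-point energy, by 0.0 on the way to enthalpy, by +0.5 on the way to free energy and by -0.1 kcal/mol in the last step; a plus raises the first reaction's barrier against the second's. The largest of the four parts is that of zero-point energy; in 57 of every 100 pairs of this kind (a hydrogen at the changing bonds in one reaction alone; both from two molecules to one) chosen as this one is, computed alike, in which one step leads at all, the same step leads. Zero-point energy shifts the second reaction's barrier by -1.3 and the first reaction's by +0.7 kcal/mol; the lower of the two steps is the second reaction's.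

B: C1-H1 is drawn on the formamide carbon, which also bears the amino group and the carbonyl oxygen.

A: As drawn, the first reaction starts with nine bonds to hydrogen, the second with five. The first reaction has nine modes above 2,500 cm-1 in the two separate molecules and nine at the saddle point; the second has five and four; in both the first count equals the number of bonds to hydrogen atoms; C1-H1, the one bond to hydrogen that breaks in the second reaction, stands beside one such mode that is missing at its saddle point; the first reaction has no bond to hydrogen that breaks and keeps every such mode. Of the two zero-point steps the modes above 2,500 cm-1 give -0.5 in the first reaction and -5.0 kcal/mol in the second, the lower in the second reaction; all other modes together give +1.2 in the first and +3.7 kcal/mol in the second. The zero-point step is the lower where a hydrogen is among the atoms whose bonds form or break, as in 67 of 100 pairs of this kind; here every pair of the kind is counted, whichever step leads, and only the two zero-point steps are compared. Stretches of bonds to hydrogen make up the modes above 2,500 cm-1; the second reaction's saddle point has one such stretch fewer than the two separate molecules, that of the bond to hydrogen that breaks, and that stretch's zero-point energy comes off the barrier; of the gap of 4.5 kcal/mol that the modes above 2,500 cm-1 put between the two zero-point steps, all other modes together close 2.5 kcal/mol again.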